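Before I trust any barrier, I look at what sits on the reacting atoms. In the ring `O=c1o[cH:9][cH:2][cH:7][cH:3]1`, C3 is joined to the ring carbonyl carbon and C9 is joined to the ring oxygen. In the alkene `O=C[C:4](F)=[CH2:6]`, C4 carries a fluorine and an aldehyde group, while C6 is a bare methylene end. The product as drawn is `O=C[C@@:4]1(F)[C@H:3]2C(=O)O[C@H:9]([CH:2]=[CH:7]2)[CH2:6]1`. Two bonds form, C3-C4 and C9-C6. Going through the drawing, C4-C6 drops to a single bond, C3-C7 and C2-C9 drop to single bonds, and C7-C2 rises to a double bond. The ring carbonyl and the ring oxygen stay on as a bridge between C3 and C9.

The step drawn here, read from left to right, is a Diels-Alder reaction of a 2-pyrone with an alkene.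

The saddle point has the s-cis shape: the oxygen of the carbonyl group on C4 stands on the same side of its bond to C4 as the double bond C4-C6. How high is the barrier for this pair? What does the whole step give back? And how far does each figure differ from one level to the next?

The saddle point and the minima on both sides were optimised at B3LYP-D3(BJ)/def2-SVP in the gas phase, and every other level here is a single point on those geometries. Unless the sentence names something else, read every energy as electronic energy at B3LYP-D3(BJ)/def2-SVP in the gas phase and every barrier as measured from the separated molecules. For this pair the calculation gives a barrier of 14.7 kcal/mol in electronic energy above the separated molecules at B3LYP-D3(BJ)/def2-SVP in the gas phase. The whole step comes out with a reaction energy that comes to -23.9 kcal/mol in electronic energy between the separate, relaxed molecules of the two sides at B3LYP-D3(BJ)/def2-SVP in the gas phase.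

The first single point uses B3LYP/def2-SVP. This one delivers a barrier of 23.8 kcal/mol in electronic energy above the separated molecules at B3LYP/def2-SVP//B3LYP-D3(BJ)/def2-SVP in the gas phase. The step as a whole then carries a reaction energy that comes to -15.4 kcal/mol in electronic energy between the separate, relaxed molecules of the two sides at B3LYP/def2-SVP//B3LYP-D3(BJ)/def2-SVP in the gas phase. How does that barrier stand against the figure from the optimisation level? Going from B3LYP-D3(BJ)/def2-SVP to B3LYP/def2-SVP//B3LYP-D3(BJ)/def2-SVP, in electronic energy in the gas phase, raises the barrier, counted from the separated molecules, by 9.1 kcal/mol.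

The second single point uses ωB97X-D/def2-SVP. This one delivers a barrier of 18.5 kcal/mol in electronic energy above the separated molecules at ωB97X-D/def2-SVP//B3LYP-D3(BJ)/def2-SVP in the gas phase. For the whole step it returns a reaction energy that comes to -31.2 kcal/mol in electronic energy between the separate, relaxed molecules of the two sides at ωB97X-D/def2-SVP//B3LYP-D3(BJ)/def2-SVP in the gas phase. And this barrier against the optimisation level? Going from B3LYP-D3(BJ)/def2-SVP to ωB97X-D/def2-SVP//B3LYP-D3(BJ)/def2-SVP, in electronic energy in the gas phase, raises the barrier, counted from the separated molecules, by 3.8 kcal/mol.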